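Start with what the forecaster could see, and what it could not. It had the structures, the bonds that change, the level and the medium, and it had no number from the calculation. You have the same drawing in front of you: `N#CC[N:8]=[N+:5]=[N-:9].COC(=O)OC[C:4]#[CH:1]>>COC(=O)OC[c:4]1[n:8](CC#N)[n:5][n:9][cH:1]1`.

The step drawn here, read from left to right, is a 1,3-dipolar cycloaddition of an azide to an alkyne.

Partner A is `N#CC[N:8]=[N+:5]=[N-:9]`, which bears N5, N8 and N9, and partner B is `[CH:1]#[C:4]COC(=O)OC`, which bears C1 and C4.

What can you read off the drawing? N8 carries the cyanomethyl group, N9 is the free end of the azide chain, and N5 stands between them. C1 is the terminal alkyne carbon with its hydrogen, and C4 carries the methylene group of the carbonate. Two bonds form, N8-C4 and N9-C1. The product holds a ring of five atoms.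

Now the reasoning from the structures alone. The forecaster reasoned that neither partner carried a strong push-pull pairing. It concluded that the barrier should be that of an ordinary uncatalysed addition of an azide to an alkyne, with the loss of entropy from the complex on top.

What about the two new bonds? The forecaster mistook N9 for the more nucleophilic end, which in an azide is the substituted nitrogen, here N8, and argued that C1 should be the more accessible alkyne carbon. It expected N9-C1 to be further advanced than N8-C4, and it thought that the cyanomethyl group and the carbonate methylene should stand in the way of N8-C4. And the overall look? The forecaster pictured a central transition state, intermediate between the separated partners and the finished ring.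

So what does the calculation find? Along the path the bonds change in one stage. The saddle point has a single imaginary frequency of 410i cm-1. What moves in that mode? N8-C4 makes up 30% of the stretching of the two forming bonds in the imaginary mode, and N9-C1 makes up 70% of the stretching of the two forming bonds in the imaginary mode.

Take N8-C4. The optimised structure has an N8-C4 distance of 2.28 Å at the transition state. The forecast of 2.30 Å for N8-C4 turned out 0.02 Å too long, which counts as a hit.

Then comes the partner bond, where the same structure has an N9-C1 distance of 2.08 Å. The forecast of 2.16 Å for N9-C1 turned out 0.08 Å too long, which counts as a hit.

Where do these two distances end up? In the product you find an N8-C4 distance of 1.37 Å at the product end of the path and an N9-C1 distance of 1.36 Å.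

One definition comes in now: by bond order is meant the Wiberg bond order in the IAO basis, by charge the IAO charge, at B3LYP-D3(BJ)/def2-SVP. At the saddle point the calculation has N8-C4 with a bond order of 0.24 at the transition state and N9-C1 with a bond order of 0.34. Inside the partners you find N5-N9 with a bond order of 2.09 and C4-C1 with a bond order of 2.52.

How far have the new bonds come? N8-C4 has covered 19% of the way to its product bond order, and N9-C1 has covered 25% of the way to its product bond order. The two forming bonds have made 22% of their change in bond order on average, with a synchronicity of 0.87 at the transition state.

Where, then, does the saddle point stand on the path? The blind forecast that the transition state would be central does not hold: the saddle point is early.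

How much charge has moved by that point? Partner B has given up 0.06 e of charge at the transition state, and partner A has taken up 0.06 e of charge at the transition state.

Now you can turn to the energy. Unless something else is named, an energy here is a free energy (low modes after Grimme, 1 M) at ωB97M-V/def2-TZVP on geometries from B3LYP-D3(BJ)/def2-SVP in the gas phase and a barrier is counted from the complex of the two partners.

What does it cost to reach this geometry? Look at the two partners: the electronic distortion energy of partner B at B3LYP-D3(BJ)/def2-SVP in the gas phase, 9.0 kcal/mol, is smaller than that of partner A, 18.6 kcal/mol. Against that cost stands an electronic interaction energy of -20.6 kcal/mol between the two distorted partners at the transition state at B3LYP-D3(BJ)/def2-SVP in the gas phase.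

Across the whole step the calculation has a -63.2 kcal/mol reaction energy between the minima at the two ends of the path, in free energy (low modes after Grimme, 1 M) at ωB97M-V/def2-TZVP//B3LYP-D3(BJ)/def2-SVP in the gas phase.

How high is the barrier itself?

The barrier in free energy (low modes after Grimme, 1 M) above the complex of the two partners in the gas phase, always with the saddle point and the minima on both sides as optimised at B3LYP-D3(BJ)/def2-SVP, comes to 19.2 kcal/mol at B3LYP-D3(BJ)/def2-SVP, 18.7 kcal/mol at PBE0-D3(BJ)/def2-SVP, 21.0 kcal/mol at PBE0-D3(BJ)/def2-TZVP, 24.2 kcal/mol at ωB97X-D/6-311+G(d,p) and 24.5 kcal/mol at ωB97M-V/def2-TZVP. The blind forecast of 29.0 kcal/mol for the barrier in free energy (low modes after Grimme, 1 M) above the complex of the two partners at ωB97M-V/def2-TZVP//B3LYP-D3(BJ)/def2-SVP in the gas phase turned out 4.5 kcal/mol too high.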